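In `CC[C:9]1=[CH:2][CH:3]=[CH:4]C1.CC(=O)OC[CH:6]=[O:8]>>CC[C@@:9]12C[C@@H:4]([CH:3]=[CH:2]1)[C@@H:6](COC(C)=O)[O:8]2`, two bonds have to be made, C4-C6 and C9-O8, and no sigma bond is drawn as lost. What gives way are double bonds: C4-C3 drops to a single bond, C2-C9 drops to a single bond and C6-O8 drops to a single bond, while C3-C2 rises to a double bond. C9 is the ring carbon that bears the ethyl group, and C6 is the aldehyde carbon that carries the acetoxymethyl group. C9 and C4 are the two ends of the chain C9, C2, C3, C4, and one methylene carbon joins them, so the ring of the diene has five members. As drawn, from left to right, this step is a hetero-Diels-Alder reaction of a diene with a heterodienophile.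

The saddle point and the minima on both sides were optimised at B3LYP-D3(BJ)/def2-SVP, and every other level in this discussion is a single point on those geometries. At that saddle point the reacting atoms form a ring of six atoms, and the arrangement is endo. Several questions stay open. How high is the barrier at the geometry's own level? How far does that number differ at the other levels, with a change of basis set, a change of functional, or both? What happens to the reaction energy? The discussion concerns this one saddle point and passes no verdict among the levels. The level is B3LYP-D3(BJ)/def2-SVP in the gas phase, the energies are given in electronic energy and a barrier is counted from the separated molecules, unless something else is named.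

Take the shifts before the barriers, beginning with a change of basis set alone. For this step, in electronic energy in the gas phase, the change from B3LYP-D3(BJ)/def2-SVP to B3LYP-D3(BJ)/def2-TZVP//B3LYP-D3(BJ)/def2-SVP raises the barrier, counted from the separated molecules, by 3.9 kcal/mol. The next single point replaces functional and basis set at once. For the same saddle point, in electronic energy in the gas phase, the change from B3LYP-D3(BJ)/def2-SVP to M06-2X/def2-TZVP//B3LYP-D3(BJ)/def2-SVP raises the barrier, counted from the separated molecules, by 5.7 kcal/mol. A third single point keeps the original basis set and replaces the functional. Here, in electronic energy in the gas phase, the change from B3LYP-D3(BJ)/def2-SVP to ωB97X-D/def2-SVP//B3LYP-D3(BJ)/def2-SVP raises the barrier, counted from the separated molecules, by 2.8 kcal/mol. The remaining single point pairs that same functional with the other basis set. For this last case, in electronic energy in the gas phase, the change from B3LYP-D3(BJ)/def2-SVP to ωB97X-D/def2-TZVP//B3LYP-D3(BJ)/def2-SVP raises the barrier, counted from the separated molecules, by 6.2 kcal/mol.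

The barriers themselves can now be set out in the same order, headed by the geometry's own level. In the calculation, keeping the structures of the saddle point and of the minima on both sides as B3LYP-D3(BJ)/def2-SVP gave them, the barrier in electronic energy above the separated molecules in the gas phase is 10.5 kcal/mol at B3LYP-D3(BJ)/def2-SVP, 14.4 kcal/mol at B3LYP-D3(BJ)/def2-TZVP, 16.2 kcal/mol at M06-2X/def2-TZVP, 13.3 kcal/mol at ωB97X-D/def2-SVP and 16.7 kcal/mol at ωB97X-D/def2-TZVP.

Now the reaction energies, with `CCC1=CC=CC1` and `CC(=O)OCC=O` on one side and `CC[C@]12C=C[C@H](C1)[C@@H](COC(C)=O)O2` on the other. The geometry's own level returns a reaction energy that comes to -14.2 kcal/mol between the separate, relaxed molecules of the two sides, in electronic energy at B3LYP-D3(BJ)/def2-SVP in the gas phase. The change of basis set alone yields a reaction energy that comes to -7.4 kcal/mol between the separate, relaxed molecules of the two sides, in electronic energy at B3LYP-D3(BJ)/def2-TZVP//B3LYP-D3(BJ)/def2-SVP in the gas phase. The next single point yields a reaction energy that comes to -14.8 kcal/mol between the separate, relaxed molecules of the two sides, in electronic energy at M06-2X/def2-TZVP//B3LYP-D3(BJ)/def2-SVP in the gas phase. The third single point comes out with a reaction energy that comes to -18.8 kcal/mol between the separate, relaxed molecules of the two sides, in electronic energy at ωB97X-D/def2-SVP//B3LYP-D3(BJ)/def2-SVP in the gas phase. The remaining one comes out with a reaction energy that comes to -13.1 kcal/mol between the separate, relaxed molecules of the two sides, in electronic energy at ωB97X-D/def2-TZVP//B3LYP-D3(BJ)/def2-SVP in the gas phase.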